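In the reactant `CC(C)C[CH2:5][CH2:8][S@@+:9](C)[CH2-:2]`, S9 carries the positive charge and holds three carbons: a methyl group, the negatively charged C2 and the methylene C8. Next to C8 stands C5, which bears H5, a second hydrogen and an isobutyl chain. The drawn reaction is `CC(C)C[CH2:5][CH2:8][S@@+:9](C)[CH2-:2]>>C[S:9][CH3:2].CC(C)C[CH:5]=[CH2:8]`. The two products are the sulfide `C[S:9][CH3:2]` and the alkene `[CH2:8]=[CH:5]CC(C)C`. Reading the drawing, H5-C2 forms, H5-C5 and C8-S9 break, and C5-C8 rises to a double bond. The step drawn here, read from left to right, is an alpha',beta elimination of a free sulfonium ylide over five centres, the ylide carbon taking the beta hydrogen, giving an alkene and a sulfide.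

How hard should this be, judged from the structures alone? The forecaster reasoned that C2 would act as a strongly basic internal base. It thought that H5 would have an awkward reach to C2 and that C8-S9 would have to be largely broken at the top of the climb. It expected the energy released on the way to the products to help the barrier further. The forecaster also reasoned that turning a charge-separated ylide into two neutral molecules would release a great deal of energy. The new bond at C2 was expected to be strong, and the loss of charge separation should be worth a lot.

Now for the figures: energies are given in electronic energy at ωB97M-V/def2-TZVP//B3LYP-D3(BJ)/def2-SVP in the gas phase and a barrier is counted from the reactant at its lowest located minimum, unless something else is named. The calculation finds a barrier of 20.2 kcal/mol in electronic energy above the reactant at its lowest located minimum at ωB97M-V/def2-TZVP//B3LYP-D3(BJ)/def2-SVP in the gas phase. The blind forecast of 23.0 kcal/mol for the barrier in electronic energy above the reactant at its lowest located minimum at ωB97M-V/def2-TZVP//B3LYP-D3(BJ)/def2-SVP in the gas phase turned out 2.8 kcal/mol too high.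

A second starting point is the minimum that the path itself reaches on the reactant side. Counted from there, the step has a barrier of 20.2 kcal/mol in electronic energy above the minimum at the reactant end of the path at ωB97M-V/def2-TZVP//B3LYP-D3(BJ)/def2-SVP in the gas phase.

Other methods can then be tried on the same geometries. Level after level on the same structures (the saddle point and the minima on both sides, from B3LYP-D3(BJ)/def2-SVP), the barrier in electronic energy above the reactant at its lowest located minimum in the gas phase reads 11.4 kcal/mol at B3LYP-D3(BJ)/def2-SVP, 11.7 kcal/mol at B3LYP-D3(BJ)/6-31G(d), 12.7 kcal/mol at PBE0-D3(BJ)/def2-SVP, 16.0 kcal/mol at ωB97X-D/6-311+G(d,p) and 20.2 kcal/mol at ωB97M-V/def2-TZVP. A chemist comparing each method with the one that produced the geometries reads off three shifts. To begin with, from B3LYP-D3(BJ)/def2-SVP to B3LYP-D3(BJ)/6-31G(d)//B3LYP-D3(BJ)/def2-SVP the barrier, counted from the reactant at its lowest located minimum, moves by 0.3 kcal/mol: the two values count as about the same; both barriers are in electronic energy in the gas phase. Next, from B3LYP-D3(BJ)/def2-SVP to PBE0-D3(BJ)/def2-SVP//B3LYP-D3(BJ)/def2-SVP the barrier, counted from the reactant at its lowest located minimum, rises by 1.3 kcal/mol; both barriers are in electronic energy in the gas phase. Finally, from B3LYP-D3(BJ)/def2-SVP to ωB97X-D/6-311+G(d,p)//B3LYP-D3(BJ)/def2-SVP the barrier, counted from the reactant at its lowest located minimum, rises by 4.6 kcal/mol; both barriers are in electronic energy in the gas phase.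

That leaves the question of where the step leads. The path shows a reaction energy of -31.0 kcal/mol in electronic energy between the minima at the two ends of the path at ωB97M-V/def2-TZVP//B3LYP-D3(BJ)/def2-SVP in the gas phase. The geometry method gives a reaction energy of -35.7 kcal/mol in electronic energy between the minima at the two ends of the path at B3LYP-D3(BJ)/def2-SVP in the gas phase. Last comes a reaction energy of -28.1 kcal/mol in electronic energy between the separate, relaxed molecules of the two sides at ωB97M-V/def2-TZVP//B3LYP-D3(BJ)/def2-SVP in the gas phase. The blind forecast of -28.0 kcal/mol for the reaction energy in electronic energy between the separate, relaxed molecules of the two sides at ωB97M-V/def2-TZVP//B3LYP-D3(BJ)/def2-SVP in the gas phase turned out 0.1 kcal/mol too high, which counts as a hit.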